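Question: how does `C=C(O)O/C(C)=C/N` pass to `[H]/N=C/C1(C)OC1(C)O` in a single step, where on the path does the transition state lie, and how high is the barrier?

Start from the drawn structures, labelled as `C/[C:9](O[C:5](O)=[CH2:7])=[CH:1]\[NH2:3]>>[H]/[N:3]=[CH:1]/[C:9]1(C)O[C:5]1(O)[CH3:7]`. N3 is an amino nitrogen that carries H3 and is bonded to C1. C1 is doubly bonded to C9, and C9 bears a methyl group and an ether oxygen. That oxygen leads on to C5, which carries a hydroxyl group and is doubly bonded to the terminal methylene carbon C7. In the product, C9, the oxygen and C5 make up a three-membered ring, C7 has become a methyl group, and N3 is an imine nitrogen. Two bonds form: C7-H3 and C5-C9. One bond, N3-H3, breaks. N3-C1 rises to a double bond, C9-C1 drops to a single bond, and C5-C7 drops to a single bond. The reacting atoms N3, H3, C7, C5, C9 and C1 form a ring of six atoms at the transition state.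

What would one expect from this alone? The forecaster reasoned that the lone pair on nitrogen pushes through C1 to C9 and makes C9 attack C5. It reasoned that the double bond at C5 would take up the hydrogen at C7. The forecaster thought that the hydrogen has to cross a flexible chain, so the cyclic arrangement should be costly. It reasoned that the small ring of the product and the lost conjugation would be only partly paid back by the imine. A high barrier was therefore expected, and the transition state was expected to be late. The forecaster judged the hydrogen transfer and the ring closure to be poorly matched in timing, so the path should run in two stages. The closing of the ring and the loosening of N3-H3 were expected to come first, and C7-H3 was expected to be completed afterward.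

Now the calculation. On conventions, charges are IAO charges and bond orders are Wiberg bond orders in the IAO basis. For the energies, unless something else is named, an energy here is an electronic energy at B3LYP-D3(BJ)/def2-SVP in the gas phase, and a barrier is counted from the minimum at the reactant end of the path.

Follow the path from the reactant end and look at the two forming contacts and the bond from nitrogen to hydrogen: at 26% of the stretch of the path in which the bonds change the electronic energy at B3LYP-D3(BJ)/def2-SVP in the gas phase is 52.0 kcal/mol above the minimum at the reactant end of the path, with C7-H3 at 2.03 Å (bond order 0.08), C5-C9 at 1.95 Å (0.16), N3-H3 at 1.04 Å (0.83). Where is the top? In the calculation, the transition state lies at 56% of the stretch of the path in which the bonds change. There, at the transition state, C5-C9 is further along than C7-H3, and N3-H3 and C7-H3 are about equally far along at the transition state. On the position of the saddle point: the blind forecast that the transition state would be late does not hold: judged by how far the bond changes have come, the transition state is early.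

The height of that point comes out as a 61.3 kcal/mol barrier in electronic energy above the minimum at the reactant end of the path at B3LYP-D3(BJ)/def2-SVP in the gas phase. A single-point energy on the same geometry yields a 63.8 kcal/mol barrier in electronic energy above the minimum at the reactant end of the path at ωB97M-V/def2-TZVP//B3LYP-D3(BJ)/def2-SVP in the gas phase. The blind forecast of 45.0 kcal/mol for the barrier in electronic energy above the minimum at the reactant end of the path at B3LYP-D3(BJ)/def2-SVP in the gas phase lies 16.3 kcal/mol under the calculated value.

Next, look at the midpoints of the three bonds that form or break. For the ring bond, C5-C9 is half changed at 54% of the stretch of the path in which the bonds change. For the hydrogen, N3-H3 is half changed at 62% of that stretch, and C7-H3 is half changed at 63% of that stretch. As to the sequence of the two bonds to H3, the blind forecast that N3-H3 would change before C7-H3 along the path stays open: the calculation does not settle it. Regarding the course of the path as a whole, the forecast that the path would run in two stages does not hold: along the path the bonds change in one stage.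

What remains is the product end, where the three-membered ring and the new methyl group are to be inspected: at 98% of the stretch of the path in which the bonds change the electronic energy at B3LYP-D3(BJ)/def2-SVP in the gas phase is 21.9 kcal/mol above the minimum at the reactant end of the path, with C7-H3 at 1.09 Å (bond order 0.90), C5-C9 at 1.56 Å (0.84), N3-H3 at 1.92 Å (0.05).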